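On seeing the two structures, the forecaster pictured a four-centre exchange in which all the bond changes would belong to a single event. The reactants are `C=[CH:2][O:9]C` and `N[CH:5]=[O:4]`, and the one product is `C=[CH:2][O:4][C@H:5](N)[O:9]C`. Set side by side, the drawings show what must change. O9-C5 forms and C2-O4 forms. C2-O9 breaks. C5-O4, drawn double in the reactant, drops to a single bond in the product. The reacting atoms C2, O9, C5 and O4 make a ring of four at the transition state.

The forecaster reasoned that an exchange of this kind should be costly. It reasoned that the small ring would align the orbitals of the ether bond and of the carbonyl group poorly, and that only a partial separation of charge could relieve this. In the forecaster's view the carbonyl oxygen would be a fair nucleophile, but the amino group would donate its lone pair into the carbonyl group and would resist addition at the carbonyl carbon. The forecaster thought that neither the vinyl group nor the methyl group would give real help, and that the absence of a surrounding medium would leave the polarised transition state without support. On the geometry, the forecaster argued that both new bonds should be about equally incomplete at the saddle point. It reasoned that the bond to the planar vinyl carbon would be somewhat the longer of the two, since the carbonyl carbon would already be pyramidalising. The forecaster expected bond making and bond breaking to balance and the reaction energy to be small, so it expected a central transition state.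

The geometry comes before the energies. At the saddle point the calculation gives 1.65 Å for O9-C5 and 1.77 Å for C2-O4 and 1.71 Å for C2-O9 at the transition state. On the two new bonds: C2-O4 at the transition state, 1.77 Å, is longer than O9-C5, 1.65 Å. A word on terms is needed before the electronic picture: by bond order is meant the Wiberg bond order in the IAO basis, by charge the IAO charge, at B3LYP-D3(BJ)/def2-SVP on the data set's geometries. On how far each new bond has come: O9-C5 has made 62% of its change in bond order at the transition state, and C2-O4 has made 49% of its change in bond order. For the bond that is given up, C2-O9 has made 48% of its change in bond order. The two bonds at the vinyl carbon can be set against each other: C2-O4 and C2-O9 are about equally far along at the transition state. The carbonyl bond shows a bond order of 1.17 for C5-O4 at the transition state. Averaged over the ring's changes, the three forming and breaking bonds have made 53% of their change in bond order on average. The charges on the carbonyl pair are a charge of 0.36 e on C5 and a charge of -0.51 e on O4.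

The question of height remains, and it needs a convention: unless something else is named, an energy here is an electronic energy at B3LYP-D3/TZVP in the gas phase, and a barrier is counted from the separate reactants, each as the data set optimised it on its own. The RGD1 data set gives the energies, at B3LYP-D3/TZVP; ours, on the set's geometries, are the bond orders and charges, at B3LYP-D3(BJ)/def2-SVP; the set assigned the saddle point to this reaction with a trained classifier, and it reports no path followed from it at a DFT level. For the forward direction the calculation gives a 69.7 kcal/mol barrier in electronic energy at B3LYP-D3/TZVP in the gas phase (above the separate reactants, each as the data set optimised it on its own). Between the two sides it gives a reaction energy of 7.9 kcal/mol in electronic energy at B3LYP-D3/TZVP in the gas phase (between the molecules of the two sides, each as the data set optimised it on its own). For the way back it gives a reverse barrier in electronic energy at B3LYP-D3/TZVP in the gas phase (above the product as the data set optimised it on its own) that comes to 61.7 kcal/mol.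

The verdicts can now be taken item by item. On the barrier: the blind forecast of 47.0 kcal/mol for the barrier in electronic energy at B3LYP-D3/TZVP in the gas phase (above the separate reactants, each as the data set optimised it on its own) was 22.7 kcal/mol too low. On the bond to the carbonyl carbon: the blind forecast of 1.95 Å for O9-C5 at the transition state was 0.30 Å too long. On the bond to the vinyl carbon: the forecast of 2.00 Å for C2-O4 was 0.23 Å too long. On the position of the saddle point: the blind forecast that the transition state would be central holds: the saddle point is central.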